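`N#CC[N:8]=[N+:6]=[N-:3].C/[CH:2]=[CH:4]\CO>>C[C@@H:2]1[N:3]=[N:6][N:8](CC#N)[C@@H:4]1CO`

`N#CC[N:8]=[N+:6]=[N-:3].CC/[CH:4]=[CH:2]\C>>CC[C@@H:4]1[N:8](CC#N)[N:6]=[N:3][C@@H:2]1C`

The two reactions shown share their class: either one, taken from left to right as drawn, is a 1,3-dipolar cycloaddition of an azide to an alkene.

Both reactions start from the same azide, a chain of three nitrogens, N8, N6 and N3, with a cyanomethyl group on N8, a formal positive charge on N6 and a formal negative charge on N3. The alkene in both has a double bond between C2 and C4, with a methyl group on C2. The right-hand side of each reaction holds one molecule, built around a ring of five atoms: C2, N3, N6, N8 and C4. Two bonds form, N8-C4 and N3-C2. No bond is lost outright: C4-C2 drops to a single bond, and N8-N6 drops to a single bond. The formal charges on N6 and N3 are gone on the right-hand side, and C2 and C4 are stereocentres there. The one group that is changed stands on C4: a hydroxymethyl group in the hydroxymethyl member, an ethyl group in the ethyl member. On the left-hand side it is attached directly to C4, an atom of the double bond. On the right-hand side it is attached to the same atom, now a ring carbon bonded to N8. Each group joins C4 through a methylene carbon, which carries a hydroxyl oxygen in the hydroxymethyl member and a methyl carbon in the ethyl member, so the two groups differ at the atom two bonds from C4.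

Reactants and products keep their gas-phase structures, and the solvent model is applied to these in a single-point calculation; for both members the reaction energy is taken between the separate, relaxed molecules of the two sides, right-hand side less left-hand side; lower means further towards the negative; at 1.0 kcal/mol or less apart, two reaction energies are too close to call; the level B3LYP-D3(BJ)/def2-SVP and electronic energy are common to the four reaction energies.

The hydroxymethyl member's reaction energy in the gas phase amounts to -35.2 kcal/mol, the ethyl member's to -32.4 kcal/mol; the two differ by 2.8 kcal/mol, with the hydroxymethyl member the lower.

The reaction energies in a conductor-like polarizable continuum model of toluene are -35.1 kcal/mol (the hydroxymethyl member) and -33.1 kcal/mol (the ethyl member); the hydroxymethyl member's reaction energy is the lower of the two, by 2.0 kcal/mol.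

Subtracting the hydroxymethyl member's reaction energy from the ethyl member's gives the energy of a formal exchange: the ethyl member's reaction forwards, the hydroxymethyl member's backwards.

Between the gas phase and the conductor-like model of toluene the shifts in reaction energy are +0.1 kcal/mol for the hydroxymethyl member, -0.7 kcal/mol for the ethyl member; that takes the difference from +2.8 kcal/mol to +2.0 kcal/mol: a change of 0.8 kcal/mol.

The count for this class covers 837 pairs built from 758 reactions: one reaction energy shifts by 0.5 kcal/mol and a pair's difference by 0.3 kcal/mol (median sizes); in eight pairs out of ten the difference changes by 0.7 kcal/mol at most; ranking is possible in the gas phase for 574 pairs: in the conductor-like model of toluene the ranking comes out the same in 541, opposite in none, too close to call in 33; this pair is one of the pairs counted for the class.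

For one more pair from the class, estimate the difference in the conductor-like model of toluene by the one in the gas phase; eight times out of ten the two lie within 0.7 kcal/mol; in 541 of the 574 ranked pairs the lower member stays the same; single reaction energies are shifted more, but less than twice as much: 0.5 kcal/mol against 0.3 kcal/mol in the median; the counts compare one setting with the other and give no verdict on the continuum model.

For this pair the rule is off by 0.8 kcal/mol, a miss outside the 0.7 kcal/mol that covers eight pairs in ten; and the hydroxymethyl member keeps the lower reaction energy from the gas phase to the conductor-like model of toluene.

How often such an estimate holds was counted on some computed cases of the class; for further cases it may hold less often.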